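`FC(F)(F)[C:6]#[N+:5][O-:9].O=C1CCC[CH:4]=[C:8]1F`

As drawn, the two reactions share one partner, `O=C1CCC[CH:4]=[C:8]1F`, a six-membered ring ketone whose double bond runs from C8, which bears a fluorine atom and is joined to the carbonyl carbon, to C4, which bears a hydrogen atom. The other partner is a three-atom chain of C6, N5 and O9, with a formal positive charge on N5 and a formal negative charge on O9. In one member it is `[O-:9][N+:5]#[C:6]C(F)(F)F`, in the other `C[C:6]#[N+:5][O-:9]`. The group that varies, trifluoromethyl or methyl, stands on C6 itself, an atom that receives a new bond. C6-C8 forms and O9-C4 forms, and a ring of five reacting atoms closes, as in `FC(F)(F)[C:6]#[N+:5][O-:9].O=C1CCC[CH:4]=[C:8]1F>>O=C1CCC[C@H:4]2[O:9][N:5]=[C:6](C(F)(F)F)[C@@:8]12F`.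

The forecaster reasoned that the trifluoromethyl group would pull down the filled and the empty levels of the three-atom partner alike. It reasoned that donation from that partner into the ring ketone would be weakened, while the reverse donation would be strengthened. The forecaster argued that C6 would become more electrophilic and that bending the linear chain would be less costly. The size of the trifluoromethyl group beside the fluorine-bearing C8 was expected to take back part of this gain. The forecaster therefore expected the trifluoromethyl member to have the lower barrier, by a limited margin.

On conventions, what follows is electronic energy at ωB97M-V/def2-TZVP on geometries from B3LYP-D3(BJ)/def2-SVP in the gas phase wherever nothing else is named, with each barrier counted from the separated molecules. As to which member comes out below, the blind forecast that the trifluoromethyl member would have the lower barrier does not hold: the barrier in electronic energy above the separated molecules at ωB97M-V/def2-TZVP//B3LYP-D3(BJ)/def2-SVP in the gas phase for the methyl member, 10.8 kcal/mol, is lower than that for the trifluoromethyl member, 12.7 kcal/mol. Put as a difference, the barrier in electronic energy above the separated molecules at ωB97M-V/def2-TZVP//B3LYP-D3(BJ)/def2-SVP in the gas phase of the methyl member lies 1.9 kcal/mol below that of the trifluoromethyl member. For the size of the gap, the blind forecast of 2.0 kcal/mol for the gap by which the trifluoromethyl member would lie below the other, both barriers taken in electronic energy above the separated molecules at ωB97M-V/def2-TZVP//B3LYP-D3(BJ)/def2-SVP in the gas phase, came out 3.9 kcal/mol too large.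

The varied group stands on C6. The bond to ask about at once is C6-C8, and then the charges on the reacting atoms; charges are IAO charges and bond orders are Wiberg bond orders in the IAO basis, at B3LYP-D3(BJ)/def2-SVP. The calculation finds that the two members are about the same in the C6-C8 distance and the charge on C4, all at the transition state. On C6 itself, the charge on C6 at the transition state of the trifluoromethyl member, -0.05 e, is more negative than that at the transition state of the methyl member, 0.07 e. At the other end of the chain, the charge on O9 at the transition state of the methyl member, -0.33 e, is more negative than that at the transition state of the trifluoromethyl member, -0.28 e. In the optimised structures the transition state is early in both members, and at the transition state of the methyl member, O9-C4 and C6-C8 are about equally far along. The second new bond is where the two geometries part: O9-C4 at the transition state of the methyl member, 2.16 Å, is shorter than that bond at the transition state of the trifluoromethyl member, 2.31 Å. At the end of the step, the reaction energy in electronic energy between the separate, relaxed molecules of the two sides at ωB97M-V/def2-TZVP//B3LYP-D3(BJ)/def2-SVP in the gas phase for the methyl member, -45.2 kcal/mol, is higher than that for the trifluoromethyl member, -50.3 kcal/mol. Which distance at the transition state goes with the barrier in this pair? In this pair the lower barrier in electronic energy above the separated molecules at ωB97M-V/def2-TZVP//B3LYP-D3(BJ)/def2-SVP in the gas phase goes with the shorter O9-C4 distance at the transition state.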